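Note to self, starting with what sits on the reacting atoms as drawn in `N#Cc1cccc([N+:7]([CH-:8][CH:1]=[CH2:4])=[CH2:2])c1>>N#Cc1cccc([N:7]2[CH:8]=[CH:1][CH2:4][CH2:2]2)c1`. N7 carries the aryl ring, a phenyl ring with a cyano group meta to the ring carbon bonded to N7, and N7 also holds the formal plus charge. C2, doubly bonded to N7, is a bare methylene end. C8, singly bonded to N7, has one hydrogen and the formal minus charge. C1, the next atom along, also has one hydrogen and is doubly bonded to C4, the other methylene end. So the reactant `[CH2:4]=[CH:1][CH-:8][N+:7](=[CH2:2])c1cccc(C#N)c1` is an open chain running C2, N7, C8, C1, C4, with a methylene group at each end. The aryl ring on N7 is the only group on that chain other than hydrogen.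

The step drawn here, read from left to right, is a 1,5-electrocyclisation of a C-vinyl azomethine ylide.

Now the bookkeeping. The two ends of the chain join: C2-C4 forms, the one new bond of the step, and no bond breaks. C8-C1 rises to a double bond. N7-C2 drops to a single bond. C1-C4 drops to a single bond. In curly arrows, three electron pairs shift round the chain: the lone pair at C8 goes into C8-C1, the pair from the double bond C1-C4 goes into C2-C4, and the pair from the double bond N7-C2 ends up as a lone pair on N7. The formal charges on N7 and C8 are gone in the drawn product, which is neutral. Hydrogen count per atom: two on C2, one on C8, one on C1, two on C4, and the product has the same count at each of these atoms, so no hydrogen moves.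

The product `N#Cc1cccc([N:7]2[CH:8]=[CH:1][CH2:4][CH2:2]2)c1` has a five-membered ring. Going round it: N7, C8, C1, C4, C2, and back to N7. N7 keeps the aryl ring, and the cyano group stays where it was on that ring. C2 and C4 are now neighbouring methylene groups, and C8 and C1 are the two carbons of the ring double bond, with C8 bonded to N7.

How far a bond has come means the share that it has made of its change in Wiberg bond order between the path's two ends; energies are electronic, at B3LYP-D3(BJ)/def2-SVP, in the gas phase, counted from the minimum at the reactant end of the path. 8.4 kcal/mol is the barrier, -45.0 kcal/mol the reaction energy. The saddle point in numbers: C2-C4 2.50 Å (bond order 0.43). There the forming bond has come 31% of its way; in its class, 95 steps computed alike, the median is 31% and eight of ten lie between 30% and 33%: this step lies at that median. Up to a reaction energy of -40.9 kcal/mol, their median, these steps make up the more downhill half, with saddle points at a median of 31%; the other half at 32%: within a point of each other: in this class the two halves do not part; this step is of the more downhill half. Taken class by class, 154 classes computed alike: the classes' saddle points lie at a median of 26% in the third with the most downhill median reaction energies (-108.0 kcal/mol to -35.0 kcal/mol), 39% in the middle third, 51% in the third at the uphill end (-10.0 kcal/mol to +38.3 kcal/mol); this step's class, at -40.9 kcal/mol, belongs to the first third; for related steps textbooks know this direction, the more downhill the earlier the saddle point, as the Hammond postulate. Within 2 points of the median of this step's class: there lie eight of ten or more of its steps, and so much a next step of the class has to allow for.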